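Notes to self on one swap. Read the acetyl member off the drawing: `C/[N+:8]([CH2-:9])=[CH:3]\[C:7](C)=O.C/[CH:4]=[CH:6]\CC#N>>C[N:8]1[CH2:9][C@@H:6](CC#N)[C@@H:4](C)[C@H:3]1[C:7](C)=O`. The dipole runs C9, N8, C3: C9 is a methylene end, N8 in the middle carries a methyl group, and C3 at the other end carries one hydrogen and the acetyl group, attached through C7. The vinyl member has the dipole `C=C/[CH:3]=[N+:8](\C)[CH2-:9]`, with the same methylene end and the same methyl group on N8, and a vinyl group on C3 where the acetyl group sat. The alkene is the same in both, `C/[CH:4]=[CH:6]\CC#N`: C4 bears a methyl group, C6 a cyanomethyl group. Two bonds form, C3-C4 and C9-C6. The product is a five-membered ring with N8 in it. The one change stands directly on C3, an atom that gains a bond, and C9 is two bonds away from it, through N8.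

Open points. What does the swap do to the barrier? At the transition state, what happens at C3-C4, the bond on the changed atom, and what at C9-C6, the bond at the other end of the dipole? What sits on C3 and C9 themselves? And where does each member end up?

Barrier now. Unless the sentence names something else, read every energy as electronic energy at ωB97M-V/def2-TZVP on geometries from B3LYP-D3(BJ)/def2-SVP in the gas phase and every barrier as measured from the separated molecules. Going by the calculation, from the acetyl member to the vinyl member the barrier in electronic energy above the separated molecules at ωB97M-V/def2-TZVP//B3LYP-D3(BJ)/def2-SVP in the gas phase goes down by 4.4 kcal/mol, from 3.3 kcal/mol to -1.1 kcal/mol. A second pair of numbers belongs here: the barrier in electronic energy above the separated molecules at B3LYP-D3(BJ)/def2-SVP in the gas phase for the acetyl member, -0.7 kcal/mol, is higher than that for the vinyl member, -4.1 kcal/mol.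

Now each member's saddle point, one bond at a time. Bond orders are Wiberg bond orders in the IAO basis and charges are IAO charges, at B3LYP-D3(BJ)/def2-SVP. For the position on the path, the transition state is early in both members. Begin with the changed atom, C3, its new bond to C4, and the two alkene carbons. The two members are about the same in the share of its change in bond order that C3-C4 has made, the charge on C4 and the charge on C6, all at the transition state. Next, the new bond at the methylene end. The share of its change in bond order that C9-C6 has made at the transition state of the vinyl member, 30%, is smaller than that at the transition state of the acetyl member, 37%. Within the vinyl member the two new bonds compare directly: at the transition state of the vinyl member, C9-C6 and C3-C4 are about equally far along.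

Where the step ends goes in these notes too: the reaction energy in electronic energy between the separate, relaxed molecules of the two sides at ωB97M-V/def2-TZVP//B3LYP-D3(BJ)/def2-SVP in the gas phase for the acetyl member, -61.1 kcal/mol, is higher than that for the vinyl member, -70.0 kcal/mol.

Back to the saddle point for the two dipole ends. The changed atom: the charge on C3 at the transition state of the vinyl member, -0.11 e, is more positive than that at the transition state of the acetyl member, -0.18 e. The methylene end, two bonds away from the change: the charge on C9 at the transition state of the acetyl member, -0.19 e, is more positive than that at the transition state of the vinyl member, -0.26 e.

Of all this, does the charge on C9 at the transition state go with the barrier?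

In this pair the lower barrier in electronic energy above the separated molecules at ωB97M-V/def2-TZVP//B3LYP-D3(BJ)/def2-SVP in the gas phase goes with the more negative charge on C9 at the transition state.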